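Reading `C[N+:2](=[CH2:7])[N-:9]C(=O)c1ccccc1.CS[C:6]#[CH:3]>>CS[C:6]1=[CH:3][CH2:7][N:2](C)[N:9]1C(=O)c1ccccc1` from the reacting atoms outward, N9 carries a benzoyl group, its carbonyl carbon bonded directly to that nitrogen, and the neighbouring N2 carries a methyl group. C7, at the other end of this chain, is a methylene carbon with two hydrogens. On the other molecule a methylthio group sits on C6, and C3 carries a single hydrogen. The molecule with the benzoyl group is overall neutral, with formal charges on a chain of three atoms, C7, N2 and N9: N2 is drawn positive and doubly bonded to C7, and N9 is drawn negative and singly bonded to N2. The other molecule is a methyl sulfide whose sulfur is attached to one end of a carbon-carbon triple bond, C3-C6. Two bonds form: C7-C3 joins the methylene carbon to the hydrogen-bearing carbon of the triple bond, and N9-C6 joins the benzoyl-bearing nitrogen to the sulfur-bearing carbon. In the same step C7-N2 drops to a single bond and C3-C6 drops to a double bond. The product holds a new ring of five atoms, and neither nitrogen in it carries a formal charge.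

A card (a summary in numbers, counted over reactions of one class) of this reaction's class rests on 42 reactions that we have computed ourselves; each is, as drawn, a 1,3-dipolar cycloaddition of an azomethine imine to an alkyne; they all pair an azomethine imine with a terminal alkyne; of each the card counts the path that bonds the substituted carbon of the alkyne to the nitrogen end of the dipole. The setting: electronic energy, ωB97M-V/def2-TZVP//B3LYP-D3(BJ)/def2-SVP, the gas phase; a barrier is measured from the separated molecules. The barriers on the card centre on a median of 9.9 kcal/mol and, for eight of ten, stay between 4.4 kcal/mol and 13.3 kcal/mol. As an estimate for a member left out, the median of the others has a mean absolute error of 2.7 kcal/mol; for 43% of the members it lies within two kcal/mol. Left out in its turn, this reaction is given 9.9 kcal/mol. Computed, this reaction's barrier comes to 10.7 kcal/mol. This barrier lies inside the span in which eight of ten of the card's barriers lie. The estimate missed by 0.8 kcal/mol, too low; that is smaller than the card's mean error of 2.7 kcal/mol. At the saddle point, in eight of ten of the card's reactions C7-C3 measures between 2.05 Å and 2.28 Å; the card's estimate is 2.15 Å, the calculated length 2.09 Å; in eight of ten of the card's reactions N9-C6 measures between 2.39 Å and 2.62 Å; the card's estimate is 2.50 Å, the calculated length 2.80 Å.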